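Start with what sits on the atoms that have to react. The diazo compound `CC[C:9](C)=[N+:5]=[N-:8]` carries an ethyl and a methyl group on its carbon, C9, and has no hydrogen there. From C9 the chain runs on through N5 to the end nitrogen, N8. The alkyne `COCC[C:6]#[CH:7]` has two quite different ends: C7 carries a single hydrogen, and C6 carries the methoxyethyl chain, with its oxygen two carbons out from C6.

The two ends of the diazo compound can meet the two ends of the alkyne in two ways. The path called substituted carbon at nitrogen is drawn as `CC[C:9](C)=[N+:5]=[N-:8].COCC[C:6]#[CH:7]>>CC[C@:9]1(C)[N:5]=[N:8][C:6](CCOC)=[CH:7]1`. Here C9-C7 forms and N8-C6 forms, and the product is `CC[C@@]1(C)C=C(CCOC)N=N1`, with the chain-bearing carbon joined to nitrogen. The path called substituted carbon at carbon is drawn as `CC[C:9](C)=[N+:5]=[N-:8].COCC[C:6]#[CH:7]>>CC[C@@:9]1(C)[N:5]=[N:8][CH:7]=[C:6]1CCOC`. Here C9-C6 forms and N8-C7 forms, and the product is `CC[C@@:9]1(C)[N:5]=[N:8][CH:7]=[C:6]1CCOC`, with the chain-bearing carbon joined directly to C9. Both products hold a five-membered ring in which C9 is joined to N5, N5 to N8, and C6 to C7 by a double bond. In both, C9 keeps its ethyl and methyl groups and ends up with four non-hydrogen neighbours.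

The forecaster reasoned that C9 would be the nucleophilic end of the dipole and N8 the weaker end. The forecaster argued that the chain on C6 would act as a mild donor and leave C7 as the poorer carbon with the larger share of the acceptor orbital, a ranking that is probably mistaken, as a donor on C6 should make C7 the richer carbon. The forecaster expected that this supposed orbital match would pair C9 with C7 and N8 with C6. The forecaster reasoned as well that a bond from C9 to the bare C7 should cost little, and that a bond to C6 would bring the chain against the ethyl and methyl groups. The forecaster expected that the substituted carbon at nitrogen path would have the lower barrier.

The setting, unless another is named: electronic energy, ωB97M-V/def2-TZVP//B3LYP-D3(BJ)/def2-SVP, the gas phase, with a barrier measured from the separated molecules. The blind forecast that the substituted carbon at nitrogen path would have the lower barrier does not hold: the barrier in electronic energy above the separated molecules at ωB97M-V/def2-TZVP//B3LYP-D3(BJ)/def2-SVP in the gas phase on the substituted carbon at carbon path, 14.3 kcal/mol, and that on the substituted carbon at nitrogen path, 14.5 kcal/mol, are about the same.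

Now to the transition states themselves, where the reacting atoms form a ring of five atoms on each path. By bond order is meant the Wiberg bond order in the IAO basis, by charge the IAO charge, at B3LYP-D3(BJ)/def2-SVP. The transition state is early in both paths. Each path has two new bonds to follow. C9-C6 stands at 28% of its change in bond order at the transition state of the substituted carbon at carbon path, and N8-C7 stands at 24% of its change in bond order. On the other path, C9-C7 stands at 29% of its change in bond order at the transition state of the substituted carbon at nitrogen path, and N8-C6 stands at 20% of its change in bond order.

Next, the charges. The two paths are about the same in the charge on C9 and the charge on N8, all at the transition state. The charge on each alkyne carbon also differs little between the two paths, and there the calculation has a charge of -0.08 e on C6 at the transition state of the substituted carbon at carbon path and a charge of -0.26 e on C7. The other path carries a charge of -0.06 e on C6 at the transition state of the substituted carbon at nitrogen path and a charge of -0.27 e on C7.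

Back to the barriers, side by side: the barrier in electronic energy above the separated molecules at ωB97M-V/def2-TZVP//B3LYP-D3(BJ)/def2-SVP in the gas phase of the substituted carbon at nitrogen path and that of the substituted carbon at carbon path lie 0.2 kcal/mol apart, which counts as about the same. The substituted carbon at carbon path and the substituted carbon at nitrogen path lie too close to name a winner. For the two ring products, the reaction energy in electronic energy between the separate, relaxed molecules of the two sides at ωB97M-V/def2-TZVP//B3LYP-D3(BJ)/def2-SVP in the gas phase on the substituted carbon at carbon path, -59.6 kcal/mol, and that on the substituted carbon at nitrogen path, -58.6 kcal/mol, are about the same. With the energies from the geometry optimisation, the barrier in electronic energy above the separated molecules at B3LYP-D3(BJ)/def2-SVP in the gas phase on the substituted carbon at carbon path, 9.9 kcal/mol, and that on the substituted carbon at nitrogen path, 10.9 kcal/mol, are about the same.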